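Start with what the drawing gives. In `CCC(=O)[N-:9][N+:2](C)=[CH2:1]` the nitrogen N9 carries the negative charge and a propanoyl group, while its neighbour N2 carries the positive charge and a methyl group. N2 is double-bonded to C1, a methylene end. In `NC(=O)[CH:7]=[CH2:4]` the carbamoyl group sits on C7, and C4 is the bare methylene end of the double bond. The product drawn is `CCC(=O)N1C[C@@H](C(N)=O)CN1C`, which holds a five-membered ring.

Two bonds form, C1-C7 and N9-C4. C1-N2 drops to a single bond, and C7-C4 drops to a single bond. The step drawn here, read from left to right, is a 1,3-dipolar cycloaddition of an azomethine imine to an alkene.

How high is the barrier to this ring? Counted from where, and in which kind of energy? The transition state in the calculation is endo, with the carbonyl of the carbamoyl group s-cis to the reacting C7-C4 double bond. For the figures, what follows is electronic energy at ωB97M-V/def2-TZVP on geometries from B3LYP-D3(BJ)/def2-SVP in the gas phase, with each barrier counted from the separated molecules, wherever nothing else is named. On that footing the step has a 4.9 kcal/mol barrier above the separated molecules, in electronic energy at ωB97M-V/def2-TZVP//B3LYP-D3(BJ)/def2-SVP in the gas phase.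

Now go through the kinds of energy. Zero-point energy is the vibrational energy that a molecule keeps even in its lowest state. With that term included, the step shows a 7.0 kcal/mol barrier above the separated molecules, in electronic energy with zero-point energy at ωB97M-V/def2-TZVP//B3LYP-D3(BJ)/def2-SVP in the gas phase. Enthalpy comes next, with a 6.2 kcal/mol barrier above the separated molecules, in enthalpy at ωB97M-V/def2-TZVP//B3LYP-D3(BJ)/def2-SVP in the gas phase. Free energy brings a 20.6 kcal/mol barrier above the separated molecules, in free energy (harmonic, 1 atm) at ωB97M-V/def2-TZVP//B3LYP-D3(BJ)/def2-SVP in the gas phase. Treating the low modes after Grimme, the calculation has a 21.1 kcal/mol barrier above the separated molecules, in free energy (low modes after Grimme, 1 atm) at ωB97M-V/def2-TZVP//B3LYP-D3(BJ)/def2-SVP in the gas phase. The other standard state gives an 18.7 kcal/mol barrier above the separated molecules, in free energy (harmonic, 1 M) at ωB97M-V/def2-TZVP//B3LYP-D3(BJ)/def2-SVP in the gas phase. That standard state with the Grimme treatment gives a 19.2 kcal/mol barrier above the separated molecules, in free energy (low modes after Grimme, 1 M) at ωB97M-V/def2-TZVP//B3LYP-D3(BJ)/def2-SVP in the gas phase.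

All of these start from the separated molecules. The two partners also form a complex, and the count can start there instead. From that complex the step has a 7.4 kcal/mol barrier above the complex of the two partners, in electronic energy at ωB97M-V/def2-TZVP//B3LYP-D3(BJ)/def2-SVP in the gas phase. The free-energy count from the same complex stands at an 11.3 kcal/mol barrier above the complex of the two partners, in free energy (harmonic, 1 atm) at ωB97M-V/def2-TZVP//B3LYP-D3(BJ)/def2-SVP in the gas phase.

How far apart do the two zeros lie? Counted from the complex of the two partners the barrier in electronic energy at B3LYP-D3(BJ)/def2-SVP in the gas phase is 5.4 kcal/mol higher than counted from the separated molecules. One caution: in a basis of this size each partner borrows the other's basis functions once the two are close, which lowers the complex and the transition state by a few kcal/mol against the separated molecules (basis-set superposition).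

Now to where the step leads. The step shows a reaction energy that comes to -36.3 kcal/mol between the minima at the two ends of the path, in electronic energy at B3LYP-D3(BJ)/def2-SVP in the gas phase. The ring closure has a reaction energy that comes to -41.0 kcal/mol between the minima at the two ends of the path, in electronic energy at ωB97M-V/def2-TZVP//B3LYP-D3(BJ)/def2-SVP in the gas phase.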